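`Fc1c(F)c(F)c([N:6]=[N+:7]=[N-:1])c(F)c1F.CO/[CH:3]=[CH:5]/[N+](=O)[O-]`

Look at the reacting atoms and at what sits on them. In the azide, N6 carries a pentafluorophenyl ring, N7 is the central nitrogen and N1 is the terminal one. In the alkene, C3 carries a methoxy group, C5 carries a nitro group, and a double bond joins the two carbons. Now you can read the step as drawn: `Fc1c(F)c(F)c([N:6]=[N+:7]=[N-:1])c(F)c1F.CO/[CH:3]=[CH:5]/[N+](=O)[O-]>>CO[C@@H:3]1[N:6](c2c(F)c(F)c(F)c(F)c2F)[N:7]=[N:1][C@H:5]1[N+](=O)[O-]`. As drawn, from left to right, this step is a 1,3-dipolar cycloaddition of an azide to an alkene. What changes? N6-C3 forms and N1-C5 forms, and C3-C5 and N6-N7 each drop to a single bond. The product holds a five-membered ring, with the pentafluorophenyl ring on one of its nitrogens and the methoxy and nitro groups on its two carbons.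

So how high is the barrier on the way there? And when somebody quotes you that barrier, what exactly do they mean: counted from where, and with which method? One saddle point can carry several numbers, all of them correct. From here on, unless something else is named, an energy here is an electronic energy at ωB97M-V/def2-TZVP on geometries from B3LYP-D3(BJ)/def2-SVP in the gas phase and a barrier is counted from the separated molecules. On that footing the calculation finds an 18.6 kcal/mol barrier above the separated molecules, in electronic energy at ωB97M-V/def2-TZVP//B3LYP-D3(BJ)/def2-SVP in the gas phase.

Where does that count start? The two molecules also form a complex, and this minimum at the reactant end of the path is a starting point of its own. The saddle point stays the same structure; what you change is the zero. The same saddle point carries a 27.2 kcal/mol barrier above the complex of the two partners, in electronic energy at ωB97M-V/def2-TZVP//B3LYP-D3(BJ)/def2-SVP in the gas phase. How far apart do the two zeros lie? Counted from the complex of the two partners the barrier in electronic energy at B3LYP-D3(BJ)/def2-SVP in the gas phase is 11.7 kcal/mol higher than counted from the separated molecules. Keep basis-set superposition in mind: with a double-zeta basis, partners that sit close use each other's basis functions, so the complex and the saddle point both come out a few kcal/mol too low relative to the separated molecules.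

Now hold the structures still and change the method alone. What happens to the number? In the calculation, the barrier in electronic energy above the separated molecules in the gas phase, always with the saddle point and the minima on both sides as optimised at B3LYP-D3(BJ)/def2-SVP, comes to 12.8 kcal/mol at B3LYP-D3(BJ)/def2-SVP, 12.8 kcal/mol at PBE0-D3(BJ)/def2-SVP, 17.7 kcal/mol at ωB97X-D/6-311+G(d,p) and 18.6 kcal/mol at ωB97M-V/def2-TZVP. Take the geometry's own method as your reference and compare one method at a time. Set against B3LYP-D3(BJ)/def2-SVP, PBE0-D3(BJ)/def2-SVP//B3LYP-D3(BJ)/def2-SVP moves the barrier, counted from the separated molecules, by 0.0 kcal/mol: the two values count as about the same; both barriers are in electronic energy in the gas phase. Now the second comparison. Set against B3LYP-D3(BJ)/def2-SVP, ωB97X-D/6-311+G(d,p)//B3LYP-D3(BJ)/def2-SVP raises the barrier, counted from the separated molecules, by 4.9 kcal/mol; both barriers are in electronic energy in the gas phase.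

And where does the step lead?

The step has a -16.3 kcal/mol reaction energy between the minima at the two ends of the path, in electronic energy at ωB97M-V/def2-TZVP//B3LYP-D3(BJ)/def2-SVP in the gas phase. The path shows a -8.9 kcal/mol reaction energy between the minima at the two ends of the path, in electronic energy at B3LYP-D3(BJ)/def2-SVP in the gas phase.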